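The question is how high the barrier of the step `FC(F)(F)C(F)(F)[C:1](/[CH:9]=[CH:2]/COC[CH:4]=[CH2:3])=[CH2:5]>>FC(F)(F)C(F)(F)[C:1]1=[CH:9][C@@H:2]2COC[C@H:4]2[CH2:3][CH2:5]1` stands and what its transition state looks like.

On seeing the structures, the forecaster reasoned that the perfluoroethyl group on C1 would lower the orbital energies of the four-carbon unit C5, C1, C9, C2. The step drawn here, read from left to right, is an intramolecular Diels-Alder reaction.

The drawing settles which bonds change. Two bonds form, C2-C4 and C5-C3. The tether from C2 to C4 runs through a methylene carbon, an oxygen and a second methylene carbon, so C2-C4 closes a five-membered ring. C5-C3 closes a six-membered ring that also holds C1, C9, C2 and C4. In the product, C9-C1 rises to a double bond, and C2-C9, C1-C5 and C4-C3 each drops to a single bond. The perfluoroethyl group stays on C1.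

The forecaster reasoned that the terminal alkene C4, C3 would be unactivated, with only a weak ether oxygen one carbon removed. The forecaster concluded that the electronic match would be poor, and that no strong donor-acceptor pairing would speed the step. The tether was expected to help the two ends meet, but it was also expected to exact a price in the trans arrangement. The barrier should then be that of a thermal reaction of unactivated partners, somewhat raised.

For the lengths, the forecaster argued that the tether would constrain the approach of C2 to C4. The forecaster reasoned that the perfluoroethyl group would pull electron density toward C1, leaving C5 the more electron-poor terminus. C5-C3 was expected to trail slightly, and the tethered bond was expected to be the shorter of the two. Neither bond was expected to be far advanced, and the transition state was expected to sit roughly midway along the path.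

The calculation locates a saddle point with a single imaginary frequency of 449i cm-1, and the path runs in one stage. The optimised structure shows C2-C4 measuring 2.22 Å at the transition state. The forecast of 2.20 Å for C2-C4 came out 0.02 Å too short, which counts as a hit. Its partner appears as C5-C3 measuring 2.30 Å. The forecast of 2.32 Å for C5-C3 came out 0.02 Å too long, which counts as a hit. For comparison, the finished ring contains C2-C4 measuring 1.53 Å at the product end of the path and C5-C3 measuring 1.54 Å.

Next comes the energy of the step, and energies are given in electronic energy at M06-2X/def2-TZVP//B3LYP-D3(BJ)/def2-SVP in the gas phase and a barrier is counted from the minimum at the reactant end of the path, unless something else is named. The calculation gives a barrier of 18.7 kcal/mol above the minimum at the reactant end of the path, in electronic energy at M06-2X/def2-TZVP//B3LYP-D3(BJ)/def2-SVP in the gas phase. The blind forecast of 28.0 kcal/mol for the barrier in electronic energy above the minimum at the reactant end of the path at M06-2X/def2-TZVP//B3LYP-D3(BJ)/def2-SVP in the gas phase came out 9.3 kcal/mol too high. For the step as a whole, the computed result is a reaction energy that comes to -40.2 kcal/mol between the minima at the two ends of the path, in electronic energy at M06-2X/def2-TZVP//B3LYP-D3(BJ)/def2-SVP in the gas phase.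

How far have the bonds come at the saddle point? For this question, the charges are IAO charges and the bond orders are of Wiberg's kind, in the IAO basis, at B3LYP-D3(BJ)/def2-SVP. The two new bonds show C2-C4 with a bond order of 0.32 at the transition state and C5-C3 with a bond order of 0.35. Beside them stand C2-C9 with a bond order of 1.50, C1-C5 with a bond order of 1.50 and C4-C3 with a bond order of 1.54. The single bond of the four-carbon unit appears as C9-C1 with a bond order of 1.32. Along the path C5-C3 and C2-C4 change together. C2-C4 has covered 32% of the way to its product bond order at the transition state, and C5-C3 has covered 35% of the way to its product bond order. On average the two forming bonds stand at 33% of their change in bond order. The blind forecast that the transition state would be central does not hold: the transition state is early.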